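As drawn in `COB(OC)[C@H]1[C@H](C)[C@@:8]2(C)[N:2]=[N:9][C@@H:1]1[N:3]=[N:6]2>>COB(OC)[C@H]1[C@H](C)[C:8](C)=[N:2][N:9]=[CH:1]1.[N:3]#[N:6]`, C8 carries a methyl group and C1 a hydrogen atom. The ring carbon bonded to C8 bears another methyl group and a hydrogen atom. The ring carbon bonded to C1 bears a hydrogen atom and a boron atom, and that boron atom carries two methoxy groups. These two ring carbons are bonded to each other and form one of three links between C8 and C1 in the reactant. The other two links are nitrogen pairs, each joined by a double bond: N2 and N9, with N2 on C8 and N9 on C1; and N3 and N6, with N6 on C8 and N3 on C1. In the reaction, C8-N6 and N3-C1 break, and N6-N3 rises to a triple bond, with these two nitrogen atoms leaving as dinitrogen. C8-N2 rises to a double bond, and C8 now bears that double bond and its methyl group. C1-N9 rises to a double bond, and C1 now bears that double bond and its hydrogen atom. N9-N2 drops to a single bond. The organic product has one ring left, a six-membered ring of four carbon atoms and two adjacent nitrogen atoms. A card (the numbers of one class's reactions, counted together) of this reaction's class rests on 30 reactions that we have computed ourselves; each is, as drawn, a retro-Diels-Alder loss of dinitrogen from the bridged adduct of an azine and an alkene or allene; without exception they start from the adduct of 3-methyl-1,2,4,5-tetrazine and an (E)-1,2-disubstituted alkene. Energies are electronic energies at ωB97M-V/def2-TZVP//B3LYP-D3(BJ)/def2-SVP in the gas phase; a barrier counts from the minimum at the reactant end of the path. The barriers on the card centre on a median of 12.0 kcal/mol and, for eight of ten, stay between 11.4 kcal/mol and 13.0 kcal/mol. The card's test on itself: each member is left out in turn and given the median of the others; the mean absolute error is 0.6 kcal/mol, and 100% of the estimates lie within two kcal/mol. For this reaction, left out of the count, the card says 12.0 kcal/mol. 13.0 kcal/mol is the barrier from this reaction's own calculation. Among the card's barriers this one lies at the upper edge of the span that holds eight of ten, within 0.1 kcal/mol of that end. The estimate came out 1.0 kcal/mol too low, a miss larger than the card's mean error of 0.6 kcal/mol. The two breaking bonds go by length on the card: the shorter of each reaction with the shorter ones, the longer with the longer; at the saddle point, eight of ten of the card's reactions show one breaking bond at 1.77 Å to 1.81 Å (C8-N6, set beside the card's shorter ones; the two are equally long here); estimate 1.79 Å, calculation 1.81 Å; eight of ten of the card's reactions show the other breaking bond at 1.81 Å to 1.85 Å (N3-C1, set beside the card's longer ones); estimate 1.83 Å, calculation 1.81 Å.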